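Before anything can be judged, the step itself has to be seen: `C1COC([c:2]2[n:3][n:9][cH:8][n:10][n:4]2)O1.CO[C:5]#[CH:7]>>CO[C:5]1=[CH:7][C@@:2]2(C3OCCO3)[N:3]=[N:9][C@@H:8]1[N:10]=[N:4]2`. The forecaster pictured the ring of four nitrogens and two carbons as an electron-poor diene ending at C2 and C8; it pictured the alkyne as an electron-rich dienophile. The step drawn here, read from left to right, is a Diels-Alder reaction of an azine with an alkyne. Partner A is `[cH:8]1[n:9][n:3][c:2](C2OCCO2)[n:4][n:10]1`, which bears C2, N3, N4, C8, N9 and N10, and partner B is `[CH:7]#[C:5]OC`, which bears C5 and C7. C2 carries the five-membered acetal ring, C5 carries the methoxy group, and C7 and C8 each carry a hydrogen. Two bonds must form, C8-C5 and C2-C7. In the drawn product, C5-C7 drops to a double bond, and N9-N3 and N10-N4 each rise to a double bond.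

What could structures alone say about the two new distances? The forecaster reasoned that the methoxy group on C5 would push electron density onto C7. It reasoned that the acetal on C2 would keep C2 slightly more electrophilic than C8. The C2-C7 distance at the transition state should then be noticeably shorter than the C8-C5 distance. Both distances should stay well above their product values. The forecaster expected an early transition state for a strongly exothermic step that closes rings. And the height of the barrier? The forecaster judged alkynes to be somewhat less reactive dienophiles than the matching alkenes. It expected the entropic cost of bringing two molecules together to add to the free-energy barrier.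

Each of these needs a number, and geometry comes before energy. How close has C5 come to C8 at the saddle point? The optimised structure has C8-C5 at 2.18 Å at the transition state. The forecast of 2.55 Å for C8-C5 proved 0.37 Å too long. And how close has C7 come to C2? Across the ring, the saddle point has C2-C7 at 2.20 Å. The forecast of 2.15 Å for C2-C7 proved 0.05 Å too short, which counts as a hit. A distance means little without its end point, so what do the finished bonds measure? The path ends with C8-C5 at 1.49 Å at the product end of the path and C2-C7 at 1.49 Å.

Lengths alone leave open how much bonding exists at the saddle point, so a second measure is needed. Charges are IAO charges and bond orders are Wiberg bond orders in the IAO basis. The bond order of C8-C5 at the transition state, 0.29, and that of C2-C7, 0.30, are about the same. On average the two forming bonds stand at 29% of their change in bond order at the transition state. C2-C7 and C8-C5 are about equally far along at the transition state. The blind forecast that the transition state would be early holds: this is an early transition state. What of the bonds that were already there? Within the ring, the saddle point shows a bond order of 1.59 for N10-N4 at the transition state and a bond order of 1.58 for N9-N3. The alkyne carbons stand at a bond order of 2.37 for C5-C7. Might an intermediate hide along the way? The path has a single stage. Which pair of frontier orbitals lies closer? The gap from the HOMO of partner A to the LUMO of partner B at B3LYP-D3(BJ)/def2-SVP, 8.1 eV, is larger than the gap from the HOMO of partner B to the LUMO of partner A at B3LYP-D3(BJ)/def2-SVP, 3.4 eV.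

That leaves the cost. What follows is free energy (harmonic, 1 M) at B3LYP-D3(BJ)/def2-SVP in the gas phase, with each barrier counted from the separated molecules, wherever nothing else is named. What does it take to bend the partners into this geometry? The electronic distortion energy of partner B at B3LYP-D3(BJ)/def2-SVP in the gas phase, 10.2 kcal/mol, is smaller than that of partner A, 18.2 kcal/mol. Set against that distortion stands an electronic interaction energy of -18.6 kcal/mol between the two distorted partners at the transition state at B3LYP-D3(BJ)/def2-SVP in the gas phase. What separates the two ends of the step? Between them lies a reaction energy of -33.7 kcal/mol in free energy (harmonic, 1 M) between the separate, relaxed molecules of the two sides at B3LYP-D3(BJ)/def2-SVP in the gas phase.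

How high is the pass? In electronic energy the step has a barrier that comes to 9.7 kcal/mol in electronic energy above the separated molecules at B3LYP-D3(BJ)/def2-SVP in the gas phase. Does a continuum medium alter that figure? At B3LYP-D3(BJ)/def2-SVP, in electronic energy, the SMD (solvation model based on density) continuum model of acetonitrile in place of the gas phase raises the barrier, counted from the separated molecules, by 3.4 kcal/mol. At B3LYP-D3(BJ)/def2-SVP, in electronic energy, the SMD (solvation model based on density) continuum model of toluene in place of the gas phase raises the barrier, counted from the separated molecules, by 3.2 kcal/mol. How much does the free-energy figure depend on the method? One check on the same geometries yields a barrier that comes to 29.2 kcal/mol in free energy (harmonic, 1 M) above the separated molecules at B3LYP/6-31G(d)//B3LYP-D3(BJ)/def2-SVP in the gas phase. A second check yields a barrier that comes to 26.4 kcal/mol in free energy (harmonic, 1 M) above the separated molecules at B3LYP-D3(BJ)/def2-TZVP//B3LYP-D3(BJ)/def2-SVP in the gas phase. A third check yields a barrier that comes to 30.3 kcal/mol in free energy (harmonic, 1 M) above the separated molecules at ωB97X-D/def2-TZVP//B3LYP-D3(BJ)/def2-SVP in the gas phase. The level of the geometries themselves yields a barrier that comes to 22.4 kcal/mol in free energy (harmonic, 1 M) above the separated molecules at B3LYP-D3(BJ)/def2-SVP in the gas phase. The blind forecast of 24.0 kcal/mol for the barrier in free energy (harmonic, 1 M) above the separated molecules at B3LYP-D3(BJ)/def2-SVP in the gas phase proved 1.6 kcal/mol too high, which counts as a hit.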